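Student: How close can somebody come to the barrier and the transition state of this fragmentation with nothing but the drawn structures to go on?

Let us begin with what the forecaster could see. It had the reactant `[H]/N=[CH:8]\[CH:7]=[C:5](\CN)[O:1]C` and the two products `[H]/N=[CH:8]\[O:1]C` and `NC[C:5]#[CH:7]`. It also had the list of the bonds that change, the method and the medium. It saw no energy, no length and no bond order. The structures themselves say a good deal. O1 carries a methyl group and is bonded to C5. C5 is doubly bonded to C7 and also bears the aminomethyl group. C7 is singly bonded to C8, the imine carbon. For the products to arise, C8-O1 forms, C7-C8 breaks and C5-O1 breaks, and C5 and C7 end up as the two carbons of an alkyne. The reacting atoms O1, C5, C7 and C8 form a ring of four atoms at the transition state.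

From there the forecaster reasoned toward a barrier. It thought that a thermal process through four centres should be costly, since the migrating oxygen would have to bridge two carbons in a tight square. It argued that a lone pair on the oxygen could ease the shift compared with an all-carbon case, and that the imine nitrogen could take up electron density at C8 as the new bond to oxygen forms. In the forecaster's view no group on the skeleton would help strongly, and it judged the aminomethyl chain to be a bystander. The forecaster assumed that the step would cost energy overall, since a conjugated system would be given up for an alkyne and a formimidate. From that it inferred a late transition state. The new bond from oxygen to C8 was expected to be fairly advanced there, and the old bond from oxygen to C5 was expected to be stretched beyond its normal length.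

Now to the calculation, starting with geometry. The saddle point is characterised by a single imaginary frequency of 614i cm-1. For the old bond of the oxygen, the optimised structures have C5-O1 measuring 1.36 Å at the reactant end of the path and C5-O1 measuring 1.99 Å at the transition state. On this distance, the forecast of 1.98 Å for C5-O1 is 0.01 Å shorter than the calculated value and counts as a hit. The new bond of the oxygen comes next, with C8-O1 measuring 1.60 Å, on its way to C8-O1 measuring 1.35 Å at the product end of the path. The blind forecast of 1.82 Å for C8-O1 at the transition state is 0.22 Å longer than the calculated value. The carbon-carbon bond that is given up shows C7-C8 measuring 1.47 Å at the reactant end of the path and C7-C8 measuring 1.74 Å at the transition state.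

How far has each bond come in electronic terms? A word on the measures is needed: the charges are IAO charges and the bond orders are of Wiberg's kind, in the IAO basis, at B3LYP-D3(BJ)/def2-SVP. By that count, C8-O1 stands at 61% of its change in bond order at the transition state, C7-C8 stands at 43% of its change in bond order and C5-O1 stands at 72% of its change in bond order. Over the set, on average the three forming and breaking bonds stand at 59% of their change in bond order. As to where the saddle point lies along the path, the blind forecast that the transition state would be late does not hold: the saddle point is central.

The energy remains, and it needs its convention: barriers are counted from the minimum at the reactant end of the path; unless something else is named they are given in electronic energy, in the gas phase, at ωB97M-V/def2-TZVP//B3LYP-D3(BJ)/def2-SVP. Between the two ends of the path the computed structures differ by a reaction energy of 28.1 kcal/mol in electronic energy between the minima at the two ends of the path at ωB97M-V/def2-TZVP//B3LYP-D3(BJ)/def2-SVP in the gas phase. The climb to the four-membered saddle point comes out as a 93.6 kcal/mol barrier in electronic energy above the minimum at the reactant end of the path at ωB97M-V/def2-TZVP//B3LYP-D3(BJ)/def2-SVP in the gas phase. Concerning that height, the blind forecast of 47.0 kcal/mol for the barrier in electronic energy above the minimum at the reactant end of the path at ωB97M-V/def2-TZVP//B3LYP-D3(BJ)/def2-SVP in the gas phase lies 46.6 kcal/mol under the calculated value.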